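`C[N:8]1[CH2:5][C@@:6](C)(c2cccc([N+](=O)[O-])c2)[C:4]1=O`

The bonds to name are C6-C4 and C5-N8, and then C6-C5 and N8-C4, in `C[N:8]1[CH2:5][C@@:6](C)(c2cccc([N+](=O)[O-])c2)[C:4]1=O>>C[N:8]=[C:4]=O.C[C:6](c1cccc([N+](=O)[O-])c1)=[CH2:5]`. The step drawn here, read from left to right, is a [2+2] cycloreversion of a beta-lactam to an alkene and an isocyanate.

Which bonds have to be broken? You have to cut C6-C4 and C5-N8, two opposite edges of the ring. And which have to be made? The drawing joins no pair of atoms that was unconnected before: C6-C5 and N8-C4 are already there, and each rises to a double bond.

What are you starting from? The reactant `C[N:8]1[CH2:5][C@@:6](C)(c2cccc([N+](=O)[O-])c2)[C:4]1=O` has a four-membered ring, and you read it round as N8, C5, C6, C4. N8 is the ring nitrogen and carries a methyl group. C5 is a methylene carbon between N8 and C6. C4 is the carbonyl carbon, bonded to both N8 and C6. C6 is the stereocentre: it bears a methyl group and an aryl ring, and that ring has a nitro group meta to its link to C6.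

What do you have on the right? There are two molecules. Methyl isocyanate, `C[N:8]=[C:4]=O`, is new in its chain of two double bonds at C4, one to N8 and one to oxygen. The alkene `[CH2:5]=[C:6](C)c1cccc([N+](=O)[O-])c1` is new in its double bond C6-C5, with C5 now a terminal methylene carbon.

In the steps of this class one molecule passes through the saddle point; either barrier is a height above the reactant at its lowest located minimum; energies, harmonic frequencies and geometries are from B3LYP-D3(BJ)/def2-SVP, gas phase. No vibration is ever at rest; what all of them keep at absolute zero is the zero-point energy, and its change enters the barrier. The electronic barrier of this step, 56.9 kcal/mol, becomes 53.9 kcal/mol with zero-point energy: the correction amounts to -3.0 kcal/mol. Counted over 46 of the class's steps, the correction has a median of -3.3 kcal/mol; the middle four fifths reach from -3.5 kcal/mol to -2.5 kcal/mol; the step told here lies inside that range. On a further step of the class take 3.3 kcal/mol off the electronic barrier and keep a margin of 0.8 kcal/mol: that held in at least four of five counted steps. Tried on this step: 56.9 kcal/mol with 3.3 kcal/mol taken off comes to 53.6 kcal/mol; the calculation gives 53.9 kcal/mol: 0.3 kcal/mol off, inside the margin.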